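`C[Si](C)(C)[C:1](=[O:9])[CH:2]=[C:10]=[O:8].C[C:7](C(F)(F)F)=[O:3]`

The first thought on seeing the structures goes to the ketene carbon C10 in the step `C[Si](C)(C)[C:1](=[O:9])[CH:2]=[C:10]=[O:8].C[C:7](C(F)(F)F)=[O:3]>>C[Si](C)(C)[C:1]1=[CH:2][C:10](=[O:8])[O:3][C@@:7](C)(C(F)(F)F)[O:9]1`. The step drawn here, read from left to right, is a [4+2] cycloaddition of an alpha-oxoketene with a carbonyl compound to a 1,3-dioxin-4-one. Partner A is `C[Si](C)(C)[C:1](=[O:9])[CH:2]=[C:10]=[O:8]`, which bears C1, C2, O8, O9 and C10, and partner B is `C[C:7](=[O:3])C(F)(F)F`, which bears O3 and C7. The drawing shows what has to happen. Two bonds form, O9-C7 and C10-O3, and the product carries a six-membered ring with two oxygen atoms in it. C1-C2 rises to a double bond, while O9-C1, C2-C10 and C7-O3 each drop to a single bond.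

The forecaster reasoned that C10 would be strongly electrophilic and that the in-plane lone pair of O3 would attack it. It reasoned that the ketene would be a reactive, high-energy partner, and it expected the step to go easily. The forecaster expected the trimethylsilyl group on C1 to have a small net effect on the barrier. The forecaster reasoned that the trifluoromethyl group would leave C7 very electron poor, and it expected C10-O3 to form first. C10-O3 should then be the shorter new bond at the transition state. O9-C7 should stay the longer one, since O9 would have to reach the C7 that bears the trifluoromethyl group. The forecaster concluded that the transition state should be early, since most of the structural change would still lie ahead.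

The calculation now takes over from the structures. The path has a single stage. Energies come next, and the level is B3LYP-D3(BJ)/def2-SVP in the gas phase and the energies are given in electronic energy, unless something else is named; a barrier is counted from the separated molecules. The balance of the whole step comes to a reaction energy of -37.3 kcal/mol in electronic energy between the separate, relaxed molecules of the two sides at B3LYP-D3(BJ)/def2-SVP in the gas phase. Starting from the associated pair, the calculation locates a barrier of 3.4 kcal/mol in electronic energy above the complex of the two partners at B3LYP-D3(BJ)/def2-SVP in the gas phase. Counted from the complex of the two partners the barrier in electronic energy at B3LYP-D3(BJ)/def2-SVP in the gas phase is 10.1 kcal/mol higher than counted from the separated molecules. The depth of the complex is no sharp number here: in a double-zeta basis close partners borrow each other's basis functions, and that lowers both the complex and the transition state by a few kcal/mol against the separated molecules. Starting from the separated molecules, the figure is a barrier of -6.7 kcal/mol in electronic energy above the separated molecules at B3LYP-D3(BJ)/def2-SVP in the gas phase. The blind forecast of 10.0 kcal/mol for the barrier in electronic energy above the separated molecules at B3LYP-D3(BJ)/def2-SVP in the gas phase lies 16.7 kcal/mol over the calculated value.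

A continuum medium enters as well: going from the gas phase to the SMD (solvation model based on density) continuum model of acetonitrile at B3LYP-D3(BJ)/def2-SVP, in electronic energy, raises the barrier, counted from the separated molecules, by 3.1 kcal/mol. A second continuum medium enters too: going from the gas phase to the SMD (solvation model based on density) continuum model of toluene at B3LYP-D3(BJ)/def2-SVP, in electronic energy, raises the barrier, counted from the separated molecules, by 1.9 kcal/mol. What the partners pay in order to react appears in their distortion energies: the electronic distortion energy of partner A at B3LYP-D3(BJ)/def2-SVP in the gas phase, 10.5 kcal/mol, is larger than that of partner B, 5.3 kcal/mol. Against this cost stands an electronic interaction energy of -22.6 kcal/mol between the two distorted partners at the transition state at B3LYP-D3(BJ)/def2-SVP in the gas phase.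

The geometry of the saddle point comes next, and the optimised structure has O9-C7 at 2.06 Å at the transition state. The forecast of 2.30 Å for O9-C7 is 0.24 Å longer than the calculated value. The other new bond appears with C10-O3 at 2.13 Å. The forecast of 1.80 Å for C10-O3 is 0.33 Å shorter than the calculated value. The guess that C10-O3 would be the shorter new bond at the transition state does not hold. The path ends with O9-C7 at 1.42 Å at the product end of the path and C10-O3 at 1.39 Å.

Electron distribution and bonding complete the description, and the charges are IAO charges and the bond orders are of Wiberg's kind, in the IAO basis. On partner B, the oxygen O3 carries a charge of -0.38 e on O3 at the reactant end of the path and a charge of -0.44 e on O3 at the transition state. Between the molecules, partner A has given up 0.07 e of charge at the transition state, and partner B has taken up 0.07 e of charge at the transition state. The two new bonds stand at an O9-C7 bond order of 0.24 at the transition state and a C10-O3 bond order of 0.18. Within partner A the saddle point has a C1-C2 bond order of 1.25, an O9-C1 bond order of 1.57 and a C2-C10 bond order of 1.43. O9-C7 has covered 23% of the way to its product bond order, and C10-O3 has covered 18% of the way to its product bond order. The guess that C10-O3 would form first does not hold: O9-C7 is slightly ahead. The two forming bonds have made 21% of their change in bond order on average. As for where the saddle point lies on the path, the blind forecast that the transition state would be early holds: the saddle point is early.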